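Read from the left of `CC(C)O[C@H:2]([CH2:6][CH:1]=[CH2:3])[CH:5]=[CH2:8]>>CC(C)O/[CH:2]=[CH:5]\[CH2:8][CH2:3][CH:1]=[CH2:6]`, C2 carries an isopropoxy group through its oxygen, one hydrogen, an allyl arm and a vinyl arm. The allyl arm runs from C6 through C1 to the terminal methylene carbon C3, and the vinyl arm runs from C5 to the terminal methylene carbon C8. Every other carbon of that chain bears hydrogen alone, so the isopropoxy group on C2 is the one substituent along the sequence C3, C1, C6, C2, C5, C8. In that sequence the double bonds are C3-C1 and C5-C8, and the single bonds C1-C6, C6-C2 and C2-C5 lie between them. This arrangement of two double bonds on a six-carbon chain is the one on which a Cope rearrangement acts, and the right-hand side of the scheme is what such a shift gives.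

One carbon-carbon bond forms and one breaks. C3-C8 forms and joins the two terminal methylene carbons. C6-C2 breaks and cuts the allyl arm away from the carbon that bears the oxygen. In the same step, C1-C6 rises to a double bond and C2-C5 rises to a double bond. C3-C1 drops to a single bond, and so does C5-C8. The product as drawn is an enol ether: the oxygen stays on C2, which is now an alkene carbon, and C6 has become a terminal methylene carbon. C3 and C8 are now the two methylene carbons of the chain. The oxygen and C8 stand on the same side of the C2-C5 double bond as drawn. C2 is a stereocentre in the reactant as drawn, and the product has none. At the saddle point the six reacting atoms form a ring with a chair shape.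

Energies are electronic, at B3LYP-D3(BJ)/def2-SVP; the barrier is counted from the minimum at the reactant end of the path; each number in a solvent rests on single points at the gas-phase geometries and is set against the gas phase; 0.5 kcal/mol or less counts as about the same. The calculation gives this step a barrier of 30.7 kcal/mol in the gas phase. For acetonitrile, the conductor-like model raises the barrier by 0.1 kcal/mol; SMD lowers it by 0.2 kcal/mol: both count as about the same as in the gas phase. For toluene, the conductor-like model leaves the barrier unchanged to the tenth of a kcal/mol; SMD lowers it by 0.2 kcal/mol: both count as about the same as in the gas phase. Between the two solvents in the conductor-like model the barrier differs by 0.1 kcal/mol, which counts as about the same. The charges are IAO charges. The labelled atoms are the six chain carbons C3, C1, C6, C2, C5 and C8, and at them C3-C8 forms, C6-C2 breaks, C1-C6 and C2-C5 rise to double bonds, and C3-C1 and C5-C8 drop to single bonds. The labelled atoms bear about as much charge, whatever its sign, at the transition state as at the reactant end of the path. Take 100 steps computed alike whose labelled atoms bear about as much charge, signs aside, at the transition state: acetonitrile in the conductor-like model lowers the barrier in 48 of them, leaves it about the same in 35 and raises it in 17; this step is among the 35 with about the same barrier; in SMD acetonitrile leaves this step's barrier about the same.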